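The first thought of the forecaster on seeing the reaction `C1NCCN(C1)c1nc2sccc2[c:7](n1)[Cl:3].n1[n-:5]ccc1>>[Cl-:3].C1NCCN(C1)c1nc2sccc2[c:7](-[n:5]2nccc2)n1` concerned the carbon that bears chlorine. In kind, the step is an attack of an anionic nucleophile on an aromatic carbon that carries a halogen. The substrate is a six-membered ring with two nitrogens, fused to a thiophene ring. In it C7 bears Cl3, and a piperazine ring is attached through one of its nitrogens to the carbon between the two ring nitrogens. The pyrazolide is a five-membered ring with two adjacent nitrogens, and N5 carries the formal negative charge. In the products N5 is bonded to C7 and Cl3 is a chloride ion, so C7-N5 forms and Cl3-C7 breaks.

The forecaster reasoned that the ring nitrogen next to C7 and the para-like ring nitrogen should take up the negative charge as the nucleophile adds. It argued that the piperazinyl amino group and the fused thiophene should donate electron density and make the substrate a less eager electrophile. The forecaster judged the pyrazolide a delocalised, fairly soft anion of only moderate strength as a nucleophile. The forecaster assumed that electrostatic attraction should bind the two partners to each other. It reasoned that part of this binding should be given up at the transition state, and that the barrier should carry this cost. The forecaster expected addition to the ring to be the costly part. It pictured a C7-N5 bond that would be long at the saddle point yet formed to a good extent. Cl3-C7 was thought to be moderately stretched beyond its usual length there.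

Now the calculation. The source of both energies and geometries is OrbMol v2 (a neural network potential). Gas-phase electronic energy is meant, measured from the complex of the two partners, if nothing else is said.

This step has a 17.4 kcal/mol barrier. The blind guess of 13.0 kcal/mol for the barrier proved 4.4 kcal/mol too low. The step as a whole comes with a reaction energy of -18.3 kcal/mol between the path's two minima, with the products together as one complex. The path started from a single starting conformer.

The geometry comes next, beginning with the forming bond. Bond orders (Wiberg) and charges are those of GFN2-xTB. The saddle point shows a C7-N5 distance of 2.18 Å at the saddle point; the guess of 1.89 Å for C7-N5 was 0.29 Å too short. The same picture has C7-N5 with a bond order of 0.28. In the product the computed structure has C7-N5 measuring 1.42 Å at the product end. For the leaving chlorine, the reactant has Cl3-C7 of length 1.75 Å at the start of the path. At the saddle point the computed structure has Cl3-C7 with a bond order of 0.93 at the saddle point. The saddle point also has Cl3-C7 measuring 1.75 Å at the transition state; the forecast of 2.11 Å for Cl3-C7 proved 0.36 Å too long. The potential was trained to match ωB97M-V with def2-TZVPD. The energy of the saddle point was lowered by three tenths of a kcal/mol, to agree with DFT on related steps.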